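`c1ccc(Oc2cccc[c:9]2[N+:2]#[C-:5])cc1`

C9-C5 and C9-N2 are the two bonds to keep your eye on today, one to be made and one to be broken, in `c1ccc(Oc2cccc[c:9]2[N+:2]#[C-:5])cc1>>c1ccc(Oc2cccc[c:9]2[C:5]#[N:2])cc1`.

The step drawn here, read from left to right, is a rearrangement of an isocyanide to a nitrile.

What do you have on the left? You have a benzene ring with two groups on neighbouring carbons: a phenoxy group and an isocyano group. C9 is the ring carbon that bears the isocyano group. Follow the chain outward from C9 and you meet N2, then C5. So N2 stands between the ring and C5, and C5 is the end atom, bonded to N2 alone. Are there formal charges? Yes, as drawn N2 carries a plus and C5 a minus.

Now look at the right. C9 is bonded to C5, and N2 has become the end atom, bonded to C5 alone. This is a cyano group on the same ring carbon, and the formal charges on N2 and C5 are gone. The two atoms have changed places in the chain, and both sides have the same atoms in them.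

Which bonds change, then? C9-C5 forms and C9-N2 breaks. N2 and C5 are joined by a triple bond in both drawings, and you can see that connection on each side of the arrow. Everything else in the molecule is drawn the same on both sides.

What sits at the reacting atoms? C9 is a member of a six-membered ring, and it bears no hydrogen. Of its two ring neighbours, one carries a hydrogen and the other carries the oxygen of the phenoxy group. That oxygen links the ring to a second benzene ring, which bears no further group. N2 and C5 bear no group of their own: in each drawing, the only atoms bonded to them are each other and C9.

The calculation followed the path from the saddle point down to both ends. How far have the two bonds come at that saddle point, and where does this step stand among its own class?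

Counted from the minimum at the reactant end of the path, the energies are electronic, at B3LYP-D3(BJ)/def2-SVP in the gas phase; how far a bond has come is measured by the share made of its change in Wiberg bond order from end to end of the path. This step's barrier is 41.0 kcal/mol and its reaction energy -20.4 kcal/mol. At the saddle point C9-C5 measures 1.61 Å (bond order 0.72) and C9-N2 measures 1.79 Å (bond order 0.44). On the mean the two forming and breaking bonds have come 63% of their way at the saddle point; the 195 steps of its class computed alike show a median of 61%, eight of ten between 53% and 62%: this step lies at the upper edge of that span, within a point of its end. Three classes, computed alike and ordered by their median reaction energies, each with that median and, behind it, the median of how far the bonds have come at its saddle points: 67 steps of the kind a diimide reduction of an alkyne: -89.5 kcal/mol, 15%; this step's own class, 195 steps: -19.3 kcal/mol, 61%; 158 steps of the kind a loss of carbon monoxide from a furan-2,3-dione to an alpha-oxoketene: +18.8 kcal/mol, 69%. Eight of ten or more of the steps of this step's class keep within 8 points of its median; allow for as much on a next step of the class.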